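For the step `O[CH:1]1[O:8][C:2]1(O)[OH:7]>>O[CH:1]([OH:7])[C:2](O)=[O:8]`, what changes between which atoms, what barrier do two calculations on one set of geometries give, and where does the step stand among its like?

Hydroxyl groups sit on both carbons of the reactant: C1 bears one hydroxyl group and one hydrogen, and C2 bears two hydroxyl groups, one of which has O7 as its oxygen. C1, C2 and O8 make up a three-membered ring, an oxirane, with O8 as the ring oxygen. The molecule is neutral as drawn, with two carbon atoms and four oxygen atoms.

What is called its class here: steps of two public data sets, computed anew, whose bonds form, break and change in order between the same elements and in the same pattern as this one's.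

Four bonds are touched, and all of them lie among C1, C2, O7 and O8. C1-O8 breaks, which opens the ring. C2-O7 breaks as well, and C1-O7 forms, so the hydroxyl group of O7 passes from C2 to C1 with its hydrogen on it. C2-O8 rises to a double bond. The carbon-carbon bond stays in place, and so do the hydrogen on C1 and the two other hydroxyl groups, each on its own carbon. Reactant and product are isomers, and the whole change lies within one molecule. At the saddle point the reacting atoms C1, O7, C2 and O8 form a ring of four atoms. The product `[O:8]=[C:2](O)[CH:1](O)[OH:7]` is open-chain: C1 now bears two hydroxyl groups beside its hydrogen, and C2 is the carbon of a carboxylic acid group, with O8 as its carbonyl oxygen.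

Electronic energies in the gas phase, barriers from the minimum at the reactant end of the path; both levels on geometries from B3LYP-D3(BJ)/def2-SVP. -5.0 kcal/mol: by so much this step's barrier moves from M06-2X/def2-TZVP, 44.5 kcal/mol, to ωB97M-V/def2-TZVP, 39.5 kcal/mol. For that change the class's median is -3.6 kcal/mol over 112 steps computed alike; eight of ten lie between -5.0 kcal/mol and -2.8 kcal/mol; this step lies at the lower edge of that span. A next step of this class computed alike: its barrier at M06-2X/def2-TZVP plus the class's median, give or take 1.4 kcal/mol, is what to expect at ωB97M-V/def2-TZVP: it held in eight of ten or more of these steps. For this step too the sum came within the allowance: 40.9 kcal/mol, 1.4 kcal/mol from its barrier at ωB97M-V/def2-TZVP; with nothing added the two barriers lie 5.0 kcal/mol apart; this step is one of the 112 steps counted.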